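The imine `[CH3:6][C:9]1=[C:1](/[CH:4]=[N:2]/C2CCC2)CCC1` carries a cyclobutyl group on N2, and the imine `[CH3:6][C:9]1=[C:1](/[CH:4]=[N:2]/c2ccccc2F)CCC1` carries a 2-fluorophenyl group on the same atom. In both, N2 is double-bonded to C4, C4 is joined to C1, C1 is double-bonded to C9 within the ring, and C9 bears the methyl carbon C6, which holds H6. Written out for the cyclobutyl member, the step is `C1CC(/[N:2]=[CH:4]/[C:1]2=[C:9]([CH3:6])CCC2)C1>>C1CC([NH:2]/[CH:4]=[C:1]2/CCC[C:9]2=[CH2:6])C1`. H6-C6 breaks and H6-N2 forms, while C6-C9 rises to a double bond, C1-C4 rises to a double bond, C9-C1 drops to a single bond and C4-N2 drops to a single bond. The two reactions differ in the group on N2 and in nothing else, and N2 is an atom that gains a bond.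

The forecaster reasoned that the difference must come from what each group does to N2 as it accepts H6. It reasoned that N2 would need to be rich in electrons at that moment. A cyclobutyl group was thought to place no demand on the lone pair of N2. The forecaster expected the ring of the 2-fluorophenyl group to conjugate with N2 in the reactant and the ortho fluorine to withdraw further electron density. The forecaster argued that this conjugation would be partly sacrificed at the transition state and that the reactant would be lowered by more than the transition state. The forecaster concluded that the cyclobutyl member would have the lower barrier by a definite margin.

The level is ωB97M-V/def2-TZVP//B3LYP-D3(BJ)/def2-SVP in the gas phase, the energies are given in electronic energy and a barrier is counted from the reactant at its lowest located minimum, unless something else is named. On the direction of the effect, the blind forecast that the cyclobutyl member would have the lower barrier does not hold: the barrier in electronic energy above the reactant at its lowest located minimum at ωB97M-V/def2-TZVP//B3LYP-D3(BJ)/def2-SVP in the gas phase for the 2-fluorophenyl member, 32.3 kcal/mol, is lower than that for the cyclobutyl member, 33.7 kcal/mol. The blind forecast of 2.0 kcal/mol for the gap by which the cyclobutyl member would lie below the other, both barriers taken in electronic energy above the reactant at its lowest located minimum at ωB97M-V/def2-TZVP//B3LYP-D3(BJ)/def2-SVP in the gas phase, came out 3.4 kcal/mol too large. Stated from one member to the other, the barrier in electronic energy above the reactant at its lowest located minimum at ωB97M-V/def2-TZVP//B3LYP-D3(BJ)/def2-SVP in the gas phase of the 2-fluorophenyl member lies 1.4 kcal/mol below that of the cyclobutyl member.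

Each transition state can now be read bond by bond. Charges are IAO charges and bond orders are Wiberg bond orders in the IAO basis, at B3LYP-D3(BJ)/def2-SVP. The varied group sits on N2. The bond to ask about next is H6-N2, and then H6-C6 at the methyl carbon. Across the pair, the two members are about the same in the share of its change in bond order that H6-N2 has made, the share of its change in bond order that H6-C6 has made, the charge on H6, the charge on C6 and the charge on N2, all at the transition state. H6-C6 and H6-N2 are about equally far along at the transition state of the cyclobutyl member. For the position of the saddle point on the path, the transition state is central in both members. Where the step ends, the reaction energy in electronic energy between the reactant and the product, each at its lowest located minimum at ωB97M-V/def2-TZVP//B3LYP-D3(BJ)/def2-SVP in the gas phase for the cyclobutyl member, 7.9 kcal/mol, is higher than that for the 2-fluorophenyl member, 5.5 kcal/mol. One further comparison concerns the barriers themselves: the barrier in electronic energy above the reactant at its lowest located minimum at B3LYP-D3(BJ)/def2-SVP in the gas phase for the 2-fluorophenyl member, 28.1 kcal/mol, is lower than that for the cyclobutyl member, 29.4 kcal/mol.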